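Picture what the forecaster had on the desk: the drawn structures, the bonds that change, and the questions. What was missing? Every number of the calculation. So let us look at the same drawings. The reactant is `[H]/N=C(/C[NH:7][CH:4](C)[CH3:5])[C:8]#[N:2]`, an amine whose nitrogen N7 carries an isopropyl group and sits one methylene group from an imine carbon that bears a cyano group. The products are propene, `C[CH:4]=[CH2:5]`, and a four-membered ring with two exocyclic imine groups, `[H]/N=C1/C[NH:7]/[C:8]1=[N:2]\[H]`. Which bonds change? N7-C8 forms and N2-H5 forms. C5-H5 breaks and C4-N7 breaks. The reacting atoms N7, C4, C5, H5, N2 and C8 make up a ring of six atoms at the transition state.

How did the forecast go from there? The forecaster reasoned that the barrier should be pushed up by three things. It thought that the linear cyano group would have to bend strongly. It expected that N7 would have to approach C8 across what becomes a four-membered ring. It reasoned that an unactivated bond between a methyl carbon and its hydrogen would have to be cleaved as well. For the geometry, the forecaster pictured C4-N7 as substantially broken, and it thought that N7 would then bond to C8 to an advanced degree, though with a distance longer than in the product. The forecaster argued that this would make N2 basic enough to pull H5 off C5. The transfer of the hydrogen was expected to be less advanced than the heavy-atom bonding. The forecaster judged the transition state to be late, since it expected a product side above the reactant in energy and thought the heavy-atom bonding advanced.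

The RGD1 data set gives the saddle point and the energies: electronic energies at B3LYP-D3/TZVP in the gas phase, each side as the set optimised it, each molecule on its own. Ours, on the set's geometries, are the bond orders (Wiberg, IAO basis) and the IAO charges, at B3LYP-D3(BJ)/def2-SVP. The set assigned the saddle point to this reaction with a trained classifier, and it reports no path followed from it at a DFT level.

Take the new ring bond to begin with. The optimised saddle point has an N7-C8 distance of 1.55 Å at the transition state. For this bond, the forecast of 1.55 Å for N7-C8 was exactly right, which counts as a hit. What about the hydrogen? It sits between its two partners, with an N2-H5 distance of 1.30 Å and a C5-H5 distance of 1.41 Å. On the nitrogen side of that pair: the forecast of 1.45 Å for N2-H5 was 0.15 Å too long, which counts as a hit. The remaining breaking bond shows a C4-N7 distance of 1.90 Å.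

How far has each bond come? The bond orders speak to that: N7-C8 has made 71% of its change in bond order, and C4-N7 has made 47% of its change in bond order. Set these two beside each other: at the transition state, C4-N7 is less advanced than N7-C8. For the hydrogen's two bonds, N2-H5 has made 49% of its change in bond order at the transition state, and C5-H5 has made 55% of its change in bond order. You can also take all four at once: on average the four forming and breaking bonds stand at 56% of their change in bond order. Where does that put the saddle point between the two sides? The blind forecast that the transition state would be late does not hold: the saddle point is central.

Now the energies. For the step as written, the data set has a 31.2 kcal/mol reaction energy. The way back has a 48.7 kcal/mol reverse barrier above the separate products. And how high is the forward climb? The calculation finds a barrier above the reactant that comes to 79.9 kcal/mol. As to that height, the blind forecast of 78.0 kcal/mol for the barrier was 1.9 kcal/mol too low, which counts as a hit.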